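Let us put the tert-butyl member on the board: `CC(C)(C)[C:8]([N:4](C)[SiH3:6])=[O:3]>>CC(C)(C)/[C:8](=[N:4]\C)[O:3][SiH3:6]`. Reading it as drawn, N4 carries a methyl group and a silyl group, and C8 carries O3, N4 and the tert-butyl group. Si6 moves from N4 to O3: Si6-O3 forms and Si6-N4 breaks, while N4-C8 rises to a double bond and C8-O3 drops to a single bond. Next to it we draw the other member, `CC(=O)c1ccc([C:8](=[O:3])[N:4](C)[SiH3:6])cc1`. The one change is the group on C8, where the 4-acetylphenyl group replaces the tert-butyl group. That change sits on a reacting atom, directly bonded to N4 and O3.

What should that do? The forecaster reasoned that O3 would have to attack silicon on the way to the transition state. It expected the tert-butyl group to release electron density toward O3 and to make the new bond to silicon easier to start. It expected the acetyl-bearing ring to draw density away from the carbonyl, leaving O3 less willing to bind silicon. The forecaster thought that the tert-butyl group would press against N4 and its two groups and destabilize the reactant. It expected the flat aryl amide to enjoy extra stabilization from conjugation in the reactant, to be given up on the way to the transition state. The forecaster concluded that the tert-butyl member would have the lower barrier. It reasoned that the shared silyl group would keep the two barriers close.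

Barriers are counted from the reactant at its lowest located minimum; unless something else is named they are given in electronic energy, in the gas phase, at ωB97M-V/def2-TZVP//B3LYP-D3(BJ)/def2-SVP. The blind forecast that the tert-butyl member would have the lower barrier holds: the barrier in electronic energy above the reactant at its lowest located minimum at ωB97M-V/def2-TZVP//B3LYP-D3(BJ)/def2-SVP in the gas phase for the 4-acetylphenyl member, 10.3 kcal/mol, is higher than that for the tert-butyl member, 8.9 kcal/mol. As for the size of the gap, the blind forecast of 2.0 kcal/mol for the gap by which the tert-butyl member would lie below the other, both barriers taken in electronic energy above the reactant at its lowest located minimum at ωB97M-V/def2-TZVP//B3LYP-D3(BJ)/def2-SVP in the gas phase, came out 0.6 kcal/mol too large, which counts as a hit. In the calculation, the barrier in electronic energy above the reactant at its lowest located minimum at ωB97M-V/def2-TZVP//B3LYP-D3(BJ)/def2-SVP in the gas phase of the tert-butyl member lies 1.4 kcal/mol below that of the 4-acetylphenyl member.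

Now we stand at the two transition states and set them side by side. By bond order is meant the Wiberg bond order in the IAO basis, by charge the IAO charge, at B3LYP-D3(BJ)/def2-SVP. Our change sits on C8, and the questions run out from there to silicon: how far has Si6-O3 come, how far has Si6-N4 come, what charges sit on Si6, N4 and O3, and how evenly do the bonds change? The two members are about the same in the mean share of their change in bond order that the two forming and breaking bonds have made, the charge on Si6, the charge on N4, the charge on O3 and the synchronicity, all at the transition state. The transition state is central in both members.

Where does each step end? The calculation arrives at a reaction energy of 4.1 kcal/mol in electronic energy between the separate, relaxed molecules of the two sides at ωB97M-V/def2-TZVP//B3LYP-D3(BJ)/def2-SVP in the gas phase for the tert-butyl member. Beside it stands a reaction energy of 3.1 kcal/mol in electronic energy between the separate, relaxed molecules of the two sides at ωB97M-V/def2-TZVP//B3LYP-D3(BJ)/def2-SVP in the gas phase for the 4-acetylphenyl member.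

Finally, the pair of barriers again: the barrier in electronic energy above the reactant at its lowest located minimum at B3LYP-D3(BJ)/def2-SVP in the gas phase for the 4-acetylphenyl member, 12.0 kcal/mol, and that for the tert-butyl member, 11.0 kcal/mol, are about the same.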